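A: Seeing `N(C)(C[C@]1(OC1)c1ccc[c:9]([Cl:1])n1)S(c1ccc(c(c1)C)Cl)(=O)=O.[n-:8]1cccn1>>c1(ccc(cc1C)S(=O)(N(C)C[C@]1(OC1)c1n[c:9](-[n:8]2nccc2)ccc1)=O)Cl.[Cl-:1]`, the forecaster reasoned that the ring nitrogen beside C9 could take up the negative charge of the attack.

B: How would you class the step?

A: In kind, the step is an attack of an anionic nucleophile on a halogen-bearing aromatic carbon.

B: The substrate also carries a sulfonyl group and an epoxide ring. Do they count?

A: The forecaster judged the sulfonyl group too remote to help much. It thought the epoxide-bearing carbon on the other side of the ring nitrogen a mildly withdrawing group.

B: And the attacking partner?

A: The forecaster judged the pyrazolide a delocalised and fairly weak nucleophile. It expected some repulsion between the nitrogen lone pairs of the two rings.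

B: What would all this mean for the height of the barrier?

A: The forecaster reasoned that the weak nucleophile and the disturbance of the pyridine ring should cost energy. It expected the reactivity of an anion in the gas phase to offset part of that cost. The forecaster reasoned that the anion would lie bound to the substrate at the outset. That binding would have to be partly given up, and this should add to the barrier.

B: Did it allow for a stable addition intermediate?

A: It expected none, with chloride as a good leaving group and only one ring nitrogen for stabilisation. The forecaster expected a single transition state. There C9-N8 should be substantially formed, though longer than in the product. C9-Cl1 should be moderately stretched.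

B: What stands behind the numbers?

A: The origin of both energies and geometries is a neural network potential named OrbMol v2. Gas-phase free energy (low modes after Grimme, 298 K, 1 atm) is meant, measured from the complex of both partners.

B: What is the balance of the step?

A: The step comes out with a -36.3 kcal/mol reaction energy between the two end minima, with the products still together as one complex.

B: And how large is the barrier?

A: The calculation finds a 15.7 kcal/mol barrier. The blind forecast of 19.0 kcal/mol for the barrier ended up 3.3 kcal/mol too high. Only one starting arrangement and conformer of the partners was followed.

B: What describes the bonds at the transition state?

A: GFN2-xTB supplied the Wiberg bond orders and the charges. The saddle point carries a C9-N8 bond order of 0.38 at the transition state, beside a C9-Cl1 bond order of 0.89.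

B: And the lengths of the new bond?

A: The product shows C9-N8 at 1.41 Å in the path's last minimum, and the saddle point shows C9-N8 of length 1.99 Å at the saddle. The guess of 1.85 Å for C9-N8 was 0.14 Å too short.

B: What about the bond to chlorine?

A: The reactant shows a C9-Cl1 separation of 1.75 Å at the start of the path, and the saddle point shows a C9-Cl1 distance of 1.80 Å in the transition state. The forecast of 2.12 Å for C9-Cl1 lay 0.32 Å too long. The potential was trained to match ωB97M-V with def2-TZVPD. A fit to DFT on similar steps lowered the energy of the saddle point by three tenths of a kcal/mol.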